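Start with what the forecaster could see, and what it could see nothing of. It had the two drawn structures, the list of bonds that change, the method and the medium, and the questions to be answered. It had no energy, no length and no bond order from the calculation. You are in the same position for the next few minutes, so look at the structures with me.

The reactant is `COC/[CH:2]=[CH:1]/[O:9][CH2:8]/[CH:6]=[CH:3]/C`. Read it from the oxygen outward. O9 is joined on one side to C1, which is double-bonded to C2, and C2 bears the methoxymethyl group. On the other side O9 is joined to the methylene carbon C8, then comes C6, double-bonded to C3, and C3 bears a methyl group. The product is `COC[C@H:2]([C@H:3](C)[CH:6]=[CH2:8])[CH:1]=[O:9]`. What has to happen? C2-C3 forms and O9-C8 breaks. C1-O9 rises to a double bond, and C8-C6 rises to a double bond too. C2-C1 drops to a single bond, and C6-C3 drops to a single bond. At the saddle point the six reacting atoms make a ring, here in the boat shape.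

How did the forecaster go on from there? It reasoned that the carbon-oxygen bond would already be much stretched at the saddle point, on the mistaken premise that the oxygen should stabilise positive character on the vinyl ether side; such stretching normally leaves that side partly negative, like an enolate, and the allyl side partly positive. It expected the allyl fragment to keep its own electrons, and it expected the new carbon-carbon bond to be still long. The forecaster pictured the two bonds as roughly equally far along in making and in breaking, so it expected a central transition state. For the barrier, the forecaster reasoned from the chair path of the parent allyl vinyl ether and expected the boat to cost extra. It thought the boat would suffer eclipsing across the ring and weaker overlap between the two fragments. It also expected the methoxymethyl group on C2 and the methyl group on C3 to be pushed into closer contact. The forecaster thought the methoxymethyl group would give back only a slight amount.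

Now to the optimised structures, beginning with geometry. Take the new bond. The saddle point has C2-C3 at 2.45 Å at the transition state, on the way to C2-C3 at 1.56 Å at the product end of the path. The blind forecast of 2.25 Å for C2-C3 at the transition state is 0.20 Å shorter than the calculated value. And the bond to oxygen? It starts with O9-C8 at 1.43 Å at the reactant end of the path, and the calculation finds O9-C8 at 2.06 Å at the transition state. For this second distance, the forecast of 1.90 Å for O9-C8 is 0.16 Å shorter than the calculated value.

How far have the two bonds come electronically? A word on terms: by bond order is meant the Wiberg bond order in the IAO basis, by charge the IAO charge, at B3LYP-D3(BJ)/def2-SVP. The computed structure shows a bond order of 0.28 for C2-C3 at the transition state and a bond order of 0.32 for O9-C8. Counted as progress, C2-C3 has covered 30% of the way to its product bond order, while O9-C8 has covered 66% of the way to its product bond order. So breaking is ahead of making, rather than roughly level with it as the forecaster pictured. You can also ask for the mean: on average the two forming and breaking bonds stand at 48% of their change in bond order. On the position of the saddle point along the path, the blind forecast that the transition state would be central holds: this is a central transition state.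

That leaves the height of the climb. You need the convention before the number: what follows is electronic energy at ωB97M-V/def2-TZVP on geometries from B3LYP-D3(BJ)/def2-SVP in the gas phase wherever nothing else is named, with each barrier counted from the reactant at its lowest located minimum. For this boat saddle point the result is a 37.4 kcal/mol barrier in electronic energy above the reactant at its lowest located minimum at ωB97M-V/def2-TZVP//B3LYP-D3(BJ)/def2-SVP in the gas phase. The blind forecast of 33.0 kcal/mol for the barrier in electronic energy above the reactant at its lowest located minimum at ωB97M-V/def2-TZVP//B3LYP-D3(BJ)/def2-SVP in the gas phase lies 4.4 kcal/mol under the calculated value.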